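`COC(=O)[C:7]1=[CH:3][C@H:6]2[C@@H](C)C[C@@H:1]1[O:8][C:2]2=O`

Let us start with what the drawing shows. The ester group sits on C7, and C7 carries a double bond to C3. Next to C7 stands C1, which carries the ring oxygen O8. O8 is joined to the carbonyl carbon C2, and C2 is joined to C6, the neighbour of C3. A methyl group sits on the next ring carbon along from C6. So O8 and C2 link C1 and C6, and they span a six-membered ring of carbon atoms.

As drawn, the reaction is `COC(=O)[C:7]1=[CH:3][C@H:6]2[C@@H](C)C[C@@H:1]1[O:8][C:2]2=O>>COC(=O)[C:7]1=[CH:1]C[C@H](C)[CH:6]=[CH:3]1.O=[C:2]=[O:8]`. As drawn, from left to right, this step is a retro-Diels-Alder loss of carbon dioxide from the bicyclic adduct of a 2-pyrone and an alkene.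

Two bonds break, C6-C2 and C1-O8. O8-C2 rises to a double bond, and carbon dioxide leaves. In the ring, C3-C7 drops to a single bond, while C6-C3 and C7-C1 each rise to a double bond.

We located the saddle point and the minima on both sides at B3LYP-D3(BJ)/def2-SVP in the gas phase, and every other level is a single point on those geometries. What, then, is the height of this saddle point at each level? How far does the number differ from one level to the next, and in which direction does each shift go? Energies are given in electronic energy at B3LYP-D3(BJ)/def2-SVP in the gas phase and a barrier is counted from the reactant at its lowest located minimum, unless something else is named.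

We take the shifts one functional after another. First on the board, in electronic energy in the gas phase, the change from B3LYP-D3(BJ)/def2-SVP to B3LYP/def2-SVP//B3LYP-D3(BJ)/def2-SVP moves the barrier, counted from the reactant at its lowest located minimum, by 0.3 kcal/mol: the two values count as about the same. Next, with a new basis set, in electronic energy in the gas phase, the change from B3LYP-D3(BJ)/def2-SVP to B3LYP-D3(BJ)/def2-TZVP//B3LYP-D3(BJ)/def2-SVP lowers the barrier, counted from the reactant at its lowest located minimum, by 2.4 kcal/mol. That leaves three levels with other functionals. The first of the three brings a new name to the board: in electronic energy in the gas phase, the change from B3LYP-D3(BJ)/def2-SVP to M06-2X/6-311+G(d,p)//B3LYP-D3(BJ)/def2-SVP raises the barrier, counted from the reactant at its lowest located minimum, by 6.3 kcal/mol. We write the next one underneath: in electronic energy in the gas phase, the change from B3LYP-D3(BJ)/def2-SVP to ωB97X-D/6-311+G(d,p)//B3LYP-D3(BJ)/def2-SVP raises the barrier, counted from the reactant at its lowest located minimum, by 4.2 kcal/mol. For the last of the three, in electronic energy in the gas phase, the change from B3LYP-D3(BJ)/def2-SVP to ωB97X-D/def2-SVP//B3LYP-D3(BJ)/def2-SVP raises the barrier, counted from the reactant at its lowest located minimum, by 7.1 kcal/mol.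

Now we write up the barriers themselves, starting from the level of the geometries and then keeping the same order. The barrier in electronic energy above the reactant at its lowest located minimum in the gas phase, always with the saddle point and the minima on both sides as optimised at B3LYP-D3(BJ)/def2-SVP, comes to 32.0 kcal/mol at B3LYP-D3(BJ)/def2-SVP, 32.3 kcal/mol at B3LYP/def2-SVP, 29.6 kcal/mol at B3LYP-D3(BJ)/def2-TZVP, 38.3 kcal/mol at M06-2X/6-311+G(d,p), 36.2 kcal/mol at ωB97X-D/6-311+G(d,p) and 39.1 kcal/mol at ωB97X-D/def2-SVP.

We turn to the two ends of the step, the bicyclic reactant on one side and the ring product with carbon dioxide on the other. We begin the column with a reaction energy of -2.3 kcal/mol at B3LYP-D3(BJ)/def2-SVP in the gas phase, in electronic energy, between the separate, relaxed molecules of the two sides, and beside it goes a reaction energy of -8.0 kcal/mol at B3LYP/def2-SVP//B3LYP-D3(BJ)/def2-SVP in the gas phase, in electronic energy, between the separate, relaxed molecules of the two sides. Then come a reaction energy of -8.3 kcal/mol at B3LYP-D3(BJ)/def2-TZVP//B3LYP-D3(BJ)/def2-SVP in the gas phase, in electronic energy, between the separate, relaxed molecules of the two sides and a reaction energy of -1.9 kcal/mol at M06-2X/6-311+G(d,p)//B3LYP-D3(BJ)/def2-SVP in the gas phase, in electronic energy, between the separate, relaxed molecules of the two sides. The column closes with a reaction energy of -3.6 kcal/mol at ωB97X-D/6-311+G(d,p)//B3LYP-D3(BJ)/def2-SVP in the gas phase, in electronic energy, between the separate, relaxed molecules of the two sides and a reaction energy of 0.9 kcal/mol at ωB97X-D/def2-SVP//B3LYP-D3(BJ)/def2-SVP in the gas phase, in electronic energy, between the separate, relaxed molecules of the two sides.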